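`C/[CH:9]=[CH:4]\[CH:7]=[CH2:8].C/[N:6]=[CH:5]/c1cccnc1`

I start with the groups. C9 is one end of the diene and carries a methyl group, cis to the rest of the chain. C8, the other end, is a bare methylene. C5 carries the pyridine ring. N6 carries a methyl group. I write the step out: `C/[CH:9]=[CH:4]\[CH:7]=[CH2:8].C/[N:6]=[CH:5]/c1cccnc1>>C[C@@H:9]1[CH:4]=[CH:7][CH2:8][N:6](C)[C@@H:5]1c1cccnc1`.

As drawn, from left to right, this step is a hetero-Diels-Alder reaction of a diene with a heterodienophile.

I read off the changes. C9-C5 forms. C8-N6 forms. The product ring has six atoms. C5-N6 drops to a single bond. C9-C4 and C7-C8 drop to single bonds. C4-C7 rises to a double bond.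

Before any energy, I take the blind forecast. The forecaster reasoned that the methyl group on C9 would be forced inward and raise the barrier. It reasoned that the methyl on N6 and the pyridine ring on C5 would do little to activate the carbon-nitrogen double bond. The forecaster reasoned that swapping two pi bonds for two sigma bonds would make the reaction energy clearly negative. It expected the carbon-nitrogen bonds and the lost diene conjugation to take some of that back.

Now the saddle point. It is the exo transition state, and its reacting atoms form a ring of six atoms. I need energies, so I fix the convention. Energies are given in electronic energy at ωB97M-V/def2-TZVP//B3LYP-D3(BJ)/def2-SVP in the gas phase and a barrier is counted from the separated molecules, unless something else is named.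

The calculation gives a 29.6 kcal/mol barrier in electronic energy above the separated molecules at ωB97M-V/def2-TZVP//B3LYP-D3(BJ)/def2-SVP in the gas phase. The blind forecast of 28.0 kcal/mol for the barrier in electronic energy above the separated molecules at ωB97M-V/def2-TZVP//B3LYP-D3(BJ)/def2-SVP in the gas phase turned out 1.6 kcal/mol too low, which counts as a hit.

I keep the geometries and change the method. The barrier in electronic energy above the separated molecules in the gas phase, always with the saddle point and the minima on both sides as optimised at B3LYP-D3(BJ)/def2-SVP, comes to 20.6 kcal/mol at B3LYP-D3(BJ)/def2-SVP, 18.9 kcal/mol at PBE0-D3(BJ)/def2-SVP, 26.8 kcal/mol at ωB97X-D/6-311+G(d,p), 28.6 kcal/mol at ωB97X-D/def2-TZVP and 29.6 kcal/mol at ωB97M-V/def2-TZVP. I take the shifts one by one. From B3LYP-D3(BJ)/def2-SVP to PBE0-D3(BJ)/def2-SVP//B3LYP-D3(BJ)/def2-SVP the barrier, counted from the separated molecules, falls by 1.7 kcal/mol; both barriers are in electronic energy in the gas phase. Next, from B3LYP-D3(BJ)/def2-SVP to ωB97X-D/6-311+G(d,p)//B3LYP-D3(BJ)/def2-SVP the barrier, counted from the separated molecules, rises by 6.2 kcal/mol; both barriers are in electronic energy in the gas phase. Then, from B3LYP-D3(BJ)/def2-SVP to ωB97X-D/def2-TZVP//B3LYP-D3(BJ)/def2-SVP the barrier, counted from the separated molecules, rises by 8.0 kcal/mol; both barriers are in electronic energy in the gas phase.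

The continuum media come at the end of this climb. Going from the gas phase to a conductor-like polarizable continuum model of acetonitrile at B3LYP-D3(BJ)/def2-SVP, in electronic energy, raises the barrier, counted from the separated molecules, by 1.5 kcal/mol. Next, going from the gas phase to a conductor-like polarizable continuum model of toluene at B3LYP-D3(BJ)/def2-SVP, in electronic energy, moves the barrier, counted from the separated molecules, by 0.9 kcal/mol: the two values count as about the same. And finally, going from the gas phase to the SMD (solvation model based on density) continuum model of toluene at B3LYP-D3(BJ)/def2-SVP, in electronic energy, moves the barrier, counted from the separated molecules, by 0.9 kcal/mol: the two values count as about the same.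

Now I ask where the step leads. The calculation finds a reaction energy of -30.2 kcal/mol in electronic energy between the separate, relaxed molecules of the two sides at ωB97M-V/def2-TZVP//B3LYP-D3(BJ)/def2-SVP in the gas phase. The blind forecast of -29.0 kcal/mol for the reaction energy in electronic energy between the separate, relaxed molecules of the two sides at ωB97M-V/def2-TZVP//B3LYP-D3(BJ)/def2-SVP in the gas phase turned out 1.2 kcal/mol too high, which counts as a hit. The path ends on a reaction energy of -27.2 kcal/mol in electronic energy between the minima at the two ends of the path at ωB97M-V/def2-TZVP//B3LYP-D3(BJ)/def2-SVP in the gas phase. The path also ends on a reaction energy of -24.0 kcal/mol in electronic energy between the minima at the two ends of the path at B3LYP-D3(BJ)/def2-SVP in the gas phase.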